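The bonds to make and break can be read off the labels of `[H]/[O+:3]=[C-:7]/[CH:1](O)[CH:8]=O>>O=[CH:8]/[C:7]([OH:3])=[CH:1]/O`. A carbon-carbon bond forms, a carbon-carbon bond breaks, a carbon-carbon single bond becomes a double bond and a carbon-oxygen double bond becomes a single bond: this step and the other members of its class, steps that start from one molecule, taken from a public data set and computed anew, share this pattern of bonds. The class takes in which changing bonds share an atom and leaves out all else in a structure; in size the members go up to 10 non-hydrogen atoms. C7-C8 has to be made and C1-C8 has to be broken, with C8 as the atom common to both. As a synthetic chemist, I read this as one carbon changing partners: C8 gives up C1 and takes C7. The reactant is a small open chain of three carbons, with C1 in the middle. C1 carries a hydrogen and a hydroxyl group, and it is bonded to both C7 and C8. C8 is the carbon of a formyl group. C7 has two neighbours, C1 and O3, and it carries a formal negative charge. O3 is joined to C7 by a double bond, and it carries one hydrogen and a formal positive charge. C7-O3 drops to a single bond, and C1-C7 rises to a double bond. At the saddle point, three of the four labelled atoms form a ring, and the fourth lies outside it. The product is an uncharged chain with C7 as its new middle carbon, bearing the formyl group and the hydroxyl group of O3, while C1 sits at the end of the new double bond with its hydrogen and hydroxyl group. In this class one molecule passes through the saddle point; level, geometries and harmonic frequencies: B3LYP-D3(BJ)/def2-SVP, gas phase; both barriers count from the minimum at the reactant end of the path. To the electronic barrier is added the change in zero-point energy, the energy that a molecule's vibrations keep even at absolute zero. -0.5 kcal/mol: that is the correction of this step, whose barrier is 8.1 kcal/mol in electronic energy and 7.6 kcal/mol with zero-point energy. In the 46 steps counted for this class the median correction is -1.1 kcal/mol, four in five from -1.9 kcal/mol to -0.7 kcal/mol; this step's correction lies over that range. On a further step of the class take 1.1 kcal/mol off the electronic barrier and keep a margin of 0.8 kcal/mol: that held in at least four of five counted steps. What the median correction gives here, 7.0 kcal/mol, misses the computed 7.6 kcal/mol by 0.6 kcal/mol: inside the margin; the margin is the longer of that range's two sides from the median, so a step beyond the end nearer the median can still lie inside it.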